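`C[Si](C)(C)c1cc[c:3](-[c:1]2[n:5][o:4][c:8](=O)[o:2]2)cn1`

Notes to self on one saddle point, seen through several levels. Start with the drawing. C3 is a carbon of a pyridine ring. The ring nitrogen is two bonds away from it, and the other carbon next to that nitrogen carries a trimethylsilyl group. On C3 hangs a five-membered ring, joined through C1. In that ring C1 is bonded to N5 and O2, N5 is bonded to O4, and C8 is bonded to O4 and O2. C8 also holds a carbonyl oxygen.

The whole step as drawn: `C[Si](C)(C)c1cc[c:3](-[c:1]2[n:5][o:4][c:8](=O)[o:2]2)cn1>>C[Si](C)(C)c1cc[c:3]([N:5]=[C:1]=[O:2])cn1.O=[C:8]=[O:4]`.

The step drawn here, read from left to right, is a loss of carbon dioxide from a dioxazolone to an isocyanate (the Lossen type).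

Reading the two sides, C3 ends up on N5, so C3-N5 is the one new bond, while C3-C1, N5-O4 and C8-O2 break. C1 stays with N5 and O2 as the isocyanate carbon, and C1-O2 rises to a double bond. O4 stays with C8, and O4-C8 rises to a double bond in the carbon dioxide that leaves.

The saddle point and the minima on both sides were optimised at B3LYP-D3(BJ)/def2-SVP. Every other level in these notes is a single point on those geometries. How far does this barrier shift when the level changes? Which way does each shift go? What does the reaction energy come to across the same levels?

Energies are given in electronic energy at B3LYP-D3(BJ)/def2-SVP in the gas phase, unless something else is named, and a barrier is counted from the reactant at its lowest located minimum.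

Shifts come first, over five stops. Stop one keeps the basis set of the geometry: going from B3LYP-D3(BJ)/def2-SVP to B3LYP/def2-SVP//B3LYP-D3(BJ)/def2-SVP, in electronic energy in the gas phase, moves the barrier, counted from the reactant at its lowest located minimum, by 0.4 kcal/mol, which counts as about the same. Stop two changes the basis set as well: going from B3LYP-D3(BJ)/def2-SVP to B3LYP/6-31G(d)//B3LYP-D3(BJ)/def2-SVP, in electronic energy in the gas phase, moves the barrier, counted from the reactant at its lowest located minimum, by 0.6 kcal/mol, which counts as about the same. Stop three stays on that basis set: going from B3LYP-D3(BJ)/def2-SVP to B3LYP-D3(BJ)/6-31G(d)//B3LYP-D3(BJ)/def2-SVP, in electronic energy in the gas phase, moves the barrier, counted from the reactant at its lowest located minimum, by 0.9 kcal/mol, which counts as about the same. Stop four brings in a new functional on that basis set: going from B3LYP-D3(BJ)/def2-SVP to M06-2X/6-31G(d)//B3LYP-D3(BJ)/def2-SVP, in electronic energy in the gas phase, raises the barrier, counted from the reactant at its lowest located minimum, by 10.6 kcal/mol. Stop five keeps that functional and takes a third basis set: going from B3LYP-D3(BJ)/def2-SVP to M06-2X/def2-TZVP//B3LYP-D3(BJ)/def2-SVP, in electronic energy in the gas phase, raises the barrier, counted from the reactant at its lowest located minimum, by 7.6 kcal/mol.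

Now the barriers themselves, in the same order. The calculation starts from a barrier in electronic energy above the reactant at its lowest located minimum at B3LYP-D3(BJ)/def2-SVP in the gas phase that comes to 42.0 kcal/mol. Stop one has a barrier in electronic energy above the reactant at its lowest located minimum at B3LYP/def2-SVP//B3LYP-D3(BJ)/def2-SVP in the gas phase that comes to 42.4 kcal/mol. Stop two comes out with a barrier in electronic energy above the reactant at its lowest located minimum at B3LYP/6-31G(d)//B3LYP-D3(BJ)/def2-SVP in the gas phase that comes to 41.4 kcal/mol. Stop three carries a barrier in electronic energy above the reactant at its lowest located minimum at B3LYP-D3(BJ)/6-31G(d)//B3LYP-D3(BJ)/def2-SVP in the gas phase that comes to 41.1 kcal/mol. For stop four the single point delivers a barrier in electronic energy above the reactant at its lowest located minimum at M06-2X/6-31G(d)//B3LYP-D3(BJ)/def2-SVP in the gas phase that comes to 52.6 kcal/mol. Stop five closes the list with a barrier in electronic energy above the reactant at its lowest located minimum at M06-2X/def2-TZVP//B3LYP-D3(BJ)/def2-SVP in the gas phase that comes to 49.6 kcal/mol.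

Then the two ends of the step, the dioxazolone on one side and the isocyanate with carbon dioxide on the other, again in that order. The list opens with a reaction energy of -41.9 kcal/mol in electronic energy between the separate, relaxed molecules of the two sides at B3LYP-D3(BJ)/def2-SVP in the gas phase. Stop one has a reaction energy of -45.4 kcal/mol in electronic energy between the separate, relaxed molecules of the two sides at B3LYP/def2-SVP//B3LYP-D3(BJ)/def2-SVP in the gas phase. Stop two comes out with a reaction energy of -40.3 kcal/mol in electronic energy between the separate, relaxed molecules of the two sides at B3LYP/6-31G(d)//B3LYP-D3(BJ)/def2-SVP in the gas phase. Stop three carries a reaction energy of -36.7 kcal/mol in electronic energy between the separate, relaxed molecules of the two sides at B3LYP-D3(BJ)/6-31G(d)//B3LYP-D3(BJ)/def2-SVP in the gas phase. For stop four the single points deliver a reaction energy of -33.0 kcal/mol in electronic energy between the separate, relaxed molecules of the two sides at M06-2X/6-31G(d)//B3LYP-D3(BJ)/def2-SVP in the gas phase. Stop five closes with a reaction energy of -40.2 kcal/mol in electronic energy between the separate, relaxed molecules of the two sides at M06-2X/def2-TZVP//B3LYP-D3(BJ)/def2-SVP in the gas phase.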